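`C/[N:2]=[N+:5](\C)[N-:6]C(=O)C(F)(F)F.FC(F)[C:8]#[CH:7]>>C[N:2]1[N:5](C)[N:6](C(=O)C(F)(F)F)[CH:7]=[C:8]1C(F)F`

`COC(=O)[N-:6]/[N+:5](C)=[N:2]/C.FC(F)[C:8]#[CH:7]>>COC(=O)[N:6]1[N:5](C)[N:2](C)[C:8](C(F)F)=[CH:7]1`

Taken from left to right as drawn, each of the two reactions is a 1,3-dipolar cycloaddition of an azimine to an alkyne.

Same in both the trifluoroacetyl member and the methoxycarbonyl member: the alkyne on the left-hand side, a terminal one with hydrogen on C7 and a difluoromethyl group on C8, and the three-nitrogen chain N2, N5, N6 of the azimine, with one methyl group on N2 and one on N5. On the left-hand side, N5 carries a formal plus charge and N6 a formal minus charge. Each left-hand side is two separate molecules, and each right-hand side is one molecule with a ring of five atoms: N2, N5, N6, C7, C8. The formal charges are gone on the right-hand side.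

Bonds, the same for both members: the right-hand side has the new bonds N2-C8 and N6-C7. No bond is gone outright. N2-N5 drops to a single bond. C8-C7, a triple bond on the left-hand side, is a double bond on the right-hand side.

The one changed group sits on N6: a trifluoroacetyl group in the trifluoroacetyl member, a methoxycarbonyl group in the methoxycarbonyl member. Its carbonyl carbon is bonded directly to N6, an atom with a new bond. On the left-hand side, that is the end of the chain; on the right-hand side, it is the ring nitrogen between N5 and C7. The part that differs, trifluoromethyl in one member and methoxy in the other, stands on the carbonyl carbon, two bonds from N6.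

Neither the kind of energy nor the medium changes: each number is an electronic reaction energy in the gas phase; for both members the reaction energy is taken between the separate, relaxed molecules of the two sides, right-hand side less left-hand side; reactants and products keep the structures optimised at B3LYP-D3(BJ)/def2-SVP, at whichever level their energy is computed; which member has the lower, that is the more negative, reaction energy is said only for differences above 1.0 kcal/mol.

The trifluoroacetyl member has a reaction energy of -62.1 kcal/mol at M06-2X/def2-TZVP, the methoxycarbonyl member one of -65.7 kcal/mol, so that the methoxycarbonyl member lies 3.6 kcal/mol lower.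

For the reaction energy at ωB97M-V/def2-TZVP the calculation returns -64.2 kcal/mol for the trifluoroacetyl member and -67.3 kcal/mol for the methoxycarbonyl member; the methoxycarbonyl member's reaction energy is the lower of the two, by 3.1 kcal/mol.

The difference, the methoxycarbonyl member's reaction energy less the trifluoroacetyl member's, is itself a reaction energy: that of a formal exchange, the methoxycarbonyl member's reaction run forwards and the trifluoroacetyl member's run backwards.

The shifts from M06-2X/def2-TZVP to ωB97M-V/def2-TZVP are -2.1 kcal/mol (the trifluoroacetyl member) and -1.6 kcal/mol (the methoxycarbonyl member); that takes the difference from -3.6 kcal/mol to -3.1 kcal/mol: a change of 0.5 kcal/mol.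

Within the class (590 counted pairs from 390 reactions), one reaction energy shifts by 2.8 kcal/mol and a pair's difference by 0.3 kcal/mol (median sizes); in eight pairs out of ten the difference changes by 0.7 kcal/mol at most; a lower member can be named at M06-2X/def2-TZVP in 488 pairs: at ωB97M-V/def2-TZVP the same member is lower in 459, the other in none, and the call is too close in 29; this pair was itself counted for the class.

On a further pair from this class, estimate the difference at ωB97M-V/def2-TZVP by the one at M06-2X/def2-TZVP; eight times out of ten the two lie within 0.7 kcal/mol; the ranking is kept in 459 of 488 ranked pairs; single reaction energies are shifted at least twice as much, 2.8 kcal/mol against 0.3 kcal/mol in the median; the counts compare one setting with the other and give no verdict on either level.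

The rule, applied to this pair, misses by 0.5 kcal/mol, within the 0.7 kcal/mol allowed; and the methoxycarbonyl member keeps the lower reaction energy from M06-2X/def2-TZVP to ωB97M-V/def2-TZVP.

How often such an estimate holds was counted on some computed cases of the class; for further cases it may hold less often.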